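Look first at what is drawn, class. Here is the ethyl member, `CC/[CH:9]=[N+:2](/C)[CH2-:4].c1cc([C:6]#[CH:8])ccn1>>CC[C@H:9]1[N:2](C)[CH2:4][C:6](c2ccncc2)=[CH:8]1`, and here is the acetyl member, `C/[N+:2]([CH2-:4])=[CH:9]/[C:3](C)=[O:5].c1cc([C:6]#[CH:8])ccn1>>C[N:2]1[CH2:4][C:6](c2ccncc2)=[CH:8][C@H:9]1[C:3](C)=[O:5]`. What do you see on the reacting atoms? Both members use the same alkyne, `[CH:8]#[C:6]c1ccncc1`, with a pyridine ring on C6 and a hydrogen on C8. Both azomethine ylides carry a methyl group on N2, and C4 is a methylene end. Which bonds must form? C9-C8 forms and C4-C6 forms. The product is a ring of five atoms. And what differs between the members? Only the group on C9: an ethyl group in one, and in the other an acetyl group, with C3 as its carbonyl carbon and O5 as its oxygen. That group stands directly on an atom that gains a bond.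

What would you guess from the structures alone? The forecaster reasoned that the pyridine ring would pull electron density out of the triple bond and that the ylide would act as the nucleophile. The ethyl group on C9 would do nothing to delocalize the ylide charge, so its frontier orbital should sit high and pair well with the alkyne. The forecaster reasoned that the acetyl carbonyl would delocalize the charge through C9 and pull the frontier orbital down, giving a poorer match. It thought that bonding at C9 would sacrifice part of that conjugation and cost distortion energy. The forecaster concluded that the ethyl member would have the lower barrier, and it guessed at the size of the gap.

Now the calculation: what follows is electronic energy at ωB97M-V/def2-TZVP on geometries from B3LYP-D3(BJ)/def2-SVP in the gas phase, with each barrier counted from the separated molecules, wherever nothing else is named. The blind forecast that the ethyl member would have the lower barrier holds: the barrier in electronic energy above the separated molecules at ωB97M-V/def2-TZVP//B3LYP-D3(BJ)/def2-SVP in the gas phase for the ethyl member, -0.4 kcal/mol, is lower than that for the acetyl member, 4.6 kcal/mol. The blind forecast of 3.0 kcal/mol for the gap by which the ethyl member would lie below the other, both barriers taken in electronic energy above the separated molecules at ωB97M-V/def2-TZVP//B3LYP-D3(BJ)/def2-SVP in the gas phase, came out 2.0 kcal/mol too small, which counts as a hit.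

What does the change on C9 do to the barrier, then? The barrier in electronic energy above the separated molecules at ωB97M-V/def2-TZVP//B3LYP-D3(BJ)/def2-SVP in the gas phase of the ethyl member lies 5.0 kcal/mol below that of the acetyl member.

Now go to the two transition states. A word on terms: by bond order is meant the Wiberg bond order in the IAO basis, by charge the IAO charge, at B3LYP-D3(BJ)/def2-SVP. The group stands on C9, and the bond to ask about next is C9-C8. The share of its change in bond order that C9-C8 has made at the transition state of the acetyl member, 27%, is larger than that at the transition state of the ethyl member, 17%. The other new bond is C4-C6, at the methylene end. The share of its change in bond order that C4-C6 has made at the transition state of the acetyl member, 22%, is larger than that at the transition state of the ethyl member, 10%. How do both members stand on the path? The transition state is early in both members.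

And the charges at the transition state? Take C9 and C4. The charge on C9 at the transition state of the ethyl member, -0.14 e, is more positive than that at the transition state of the acetyl member, -0.18 e, and the charge on C4 at the transition state of the acetyl member, -0.19 e, is more positive than that at the transition state of the ethyl member, -0.31 e. Over on the alkyne, the two members are about the same in the charge on C8 and the charge on C6, all at the transition state.

Where does the step end? The reaction energy in electronic energy between the separate, relaxed molecules of the two sides at ωB97M-V/def2-TZVP//B3LYP-D3(BJ)/def2-SVP in the gas phase for the acetyl member, -72.2 kcal/mol, is higher than that for the ethyl member, -87.4 kcal/mol.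

And the progress of C9-C8 at the transition state, does it go along with the barrier here?

In this pair the lower barrier in electronic energy above the separated molecules at ωB97M-V/def2-TZVP//B3LYP-D3(BJ)/def2-SVP in the gas phase goes with the smaller share of its change in bond order that C9-C8 has made at the transition state.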